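`C=C[C:7]#[N+:9][O-:4].O=C1C=CC(=O)[CH:6]=[C:5]1Br`

The ring where the bonds change has five atoms: C7, N9 and O4 from `C=C[C:7]#[N+:9][O-:4]`, C6 and C5 from `O=C1C=CC(=O)[C:5](Br)=[CH:6]1`. C7 carries the vinyl group, and O4 bears the negative formal charge. C5 carries the bromine, and C6 carries a hydrogen. The second partner is a six-membered ring with two carbonyl groups.

I draw the changes one at a time. C7-C5 forms. O4-C6 forms. C5-C6 drops to a single bond. C7-N9 is drawn triple on the left and double on the right. I end up at `C=CC1=NO[C@@H]2C(=O)C=CC(=O)[C@]12Br`, a five-membered ring fused to the six-membered one.

The step drawn here, read from left to right, is a 1,3-dipolar cycloaddition of a nitrile oxide to an alkene.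

One saddle point lies between these two ends, and I want its height. Three questions are open. From which minimum do I count? Which level of theory do I use? What happens to the number in a continuum solvent?

I fix the convention now: unless something else is named, an energy here is an electronic energy at ωB97M-V/def2-TZVP on geometries from B3LYP-D3(BJ)/def2-SVP in the gas phase, and a barrier is counted from the separated molecules. On that footing the calculation arrives at a barrier of 10.9 kcal/mol in electronic energy above the separated molecules at ωB97M-V/def2-TZVP//B3LYP-D3(BJ)/def2-SVP in the gas phase.

Now the zero. I move it. The same saddle point then carries a barrier of 18.8 kcal/mol in electronic energy above the complex of the two partners at ωB97M-V/def2-TZVP//B3LYP-D3(BJ)/def2-SVP in the gas phase.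

Both numbers belong to one saddle point. Next I look at the gap between the two zeros at the geometry's own level. Counted from the complex of the two partners the barrier in electronic energy at B3LYP-D3(BJ)/def2-SVP in the gas phase is 10.5 kcal/mol higher than counted from the separated molecules. The depth of the complex is no sharp number here: in a double-zeta basis close partners borrow each other's basis functions, and that lowers both the complex and the transition state by a few kcal/mol against the separated molecules.

Now the level. I keep the geometries and change the method. Side by side, the barrier in electronic energy above the separated molecules in the gas phase, always with the saddle point and the minima on both sides as optimised at B3LYP-D3(BJ)/def2-SVP, comes to 6.5 kcal/mol at B3LYP-D3(BJ)/def2-SVP, 5.2 kcal/mol at B3LYP-D3(BJ)/6-31G(d), 9.8 kcal/mol at PBE0-D3(BJ)/def2-TZVP and 10.9 kcal/mol at ωB97M-V/def2-TZVP.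

I take each one against the geometry's own level. Going from B3LYP-D3(BJ)/def2-SVP to B3LYP-D3(BJ)/6-31G(d)//B3LYP-D3(BJ)/def2-SVP, in electronic energy in the gas phase, lowers the barrier, counted from the separated molecules, by 1.3 kcal/mol. Going from B3LYP-D3(BJ)/def2-SVP to PBE0-D3(BJ)/def2-TZVP//B3LYP-D3(BJ)/def2-SVP, in electronic energy in the gas phase, raises the barrier, counted from the separated molecules, by 3.3 kcal/mol.

Last, the medium. Four shifts remain. Going from the gas phase to a conductor-like polarizable continuum model of toluene at B3LYP-D3(BJ)/def2-SVP, in electronic energy, raises the barrier, counted from the separated molecules, by 1.1 kcal/mol. I go on to the second. Going from the gas phase to the SMD (solvation model based on density) continuum model of toluene at B3LYP-D3(BJ)/def2-SVP, in electronic energy, raises the barrier, counted from the separated molecules, by 2.5 kcal/mol. Now the third. Going from the gas phase to a conductor-like polarizable continuum model of acetonitrile at B3LYP-D3(BJ)/def2-SVP, in electronic energy, raises the barrier, counted from the separated molecules, by 2.1 kcal/mol. I close with the fourth. Going from the gas phase to the SMD (solvation model based on density) continuum model of acetonitrile at B3LYP-D3(BJ)/def2-SVP, in electronic energy, raises the barrier, counted from the separated molecules, by 2.5 kcal/mol.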